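Question: for the step `CO/[C:8]([C:7](C)=[O:3])=[C:4](\C)[CH3:2]>>CO/[C:8](=[C:7](\C)[OH:3])[C:4](C)=[CH2:2]`, which bonds change, how high is the barrier, and where along the path does the transition state lie?

In the reactant, C8 carries the methoxy group and stands double-bonded to C4. C4 carries two methyl groups, and one of them is C2, the carbon that holds H2. The other neighbour of C8 is C7, the carbonyl carbon, which bears a further methyl group and the oxygen O3. As drawn, H2-O3 forms and H2-C2 breaks. C2-C4 and C8-C7 each rise to a double bond, and C4-C8 and C7-O3 each drop to a single bond. As drawn, from left to right, this step is a [1,5] sigmatropic shift of hydrogen from a methyl group, cis to the carbonyl group, to the oxygen of an enone or enal, giving a dienol.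

From the structures alone, the forecaster reasoned that no intermediate should lie on the way, so the path should run in one continuous stage. It reasoned that giving up the carbonyl for an enol would cost energy, so the product should lie above the reactant and the transition state should be late. The forecaster expected H2-C2 to change before H2-O3. The forecaster reasoned that the hydrogen would have to move along a bent path between non-adjacent atoms, and that this would weigh on the barrier.

Now the calculation. Barriers are counted from the minimum at the reactant end of the path; unless something else is named they are given in electronic energy, in the gas phase, at B3LYP-D3(BJ)/def2-SVP. Throughout, the charges are IAO charges and the bond orders are of Wiberg's kind, in the IAO basis. The atoms to watch along the path are H2, C2 and O3. Take H2 with its two partners: at 5% of the stretch of the path in which the bonds change the electronic energy at B3LYP-D3(BJ)/def2-SVP in the gas phase is 10.4 kcal/mol above the minimum at the reactant end of the path, with H2-O3 at 1.81 Å (bond order 0.05), H2-C2 at 1.10 Å (0.88).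

Where does the transition state lie? The transition state lies at 43% of the stretch of the path in which the bonds change. The blind forecast that the transition state would be late does not hold: judged by how far the bond changes have come at the transition state, 54% on average (under 40% early, over 60% late), the transition state is central; the per cent of the stretch says where it lies on the way, which is another measure.

What of H2-C2 and H2-O3 at that point? At the transition state, H2-C2 and H2-O3 are about equally far along. And where along the stretch does each of these two bonds reach its midpoint? H2-C2 is half changed at 40% of the stretch of the path in which the bonds change, and H2-O3 is half changed at 42% of that stretch. As to the sequence, the blind forecast that H2-C2 would change before H2-O3 along the path stays open: the calculation does not settle it.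

How high is the transition state? The calculation gives a 31.8 kcal/mol barrier in electronic energy above the minimum at the reactant end of the path at ωB97M-V/def2-TZVP//B3LYP-D3(BJ)/def2-SVP in the gas phase. The path itself has a 28.5 kcal/mol barrier in electronic energy above the minimum at the reactant end of the path at B3LYP-D3(BJ)/def2-SVP in the gas phase. The blind forecast of 38.0 kcal/mol for the barrier in electronic energy above the minimum at the reactant end of the path at B3LYP-D3(BJ)/def2-SVP in the gas phase came out 9.5 kcal/mol too high.

On the profile as a whole, the blind forecast that the path would run in one stage holds: the path runs in one stage.

Beyond the transition state, H2, C2 and O3 remain the atoms to watch. Seen from H2 once more, at 49% of the stretch of the path in which the bonds change the electronic energy at B3LYP-D3(BJ)/def2-SVP in the gas phase is 27.3 kcal/mol above the minimum at the reactant end of the path, with H2-O3 at 1.13 Å (bond order 0.54), H2-C2 at 1.49 Å (0.31). The point at 49% of that stretch is not the path's end: its energy stands 14.6 kcal/mol above the minimum at the product end of the path. The step has a reaction energy of 12.7 kcal/mol in electronic energy between the minima at the two ends of the path at B3LYP-D3(BJ)/def2-SVP in the gas phase.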